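Here is the step, a ketone meeting an iridium hydride catalyst: `CC(=O)NC[C@@H]1CN(c2ccc([C:4](C)=[O:3])c(Br)c2)C(=O)O1.[IrH+:7]<-1<-2<-3<-4<-5([N:2](CC[NH2:1]5)S(c5ccc(C)cc5)(=O)=O)<-[cH]5[cH]4[cH]1[cH-]2[cH]35>>CC(=O)NC[C@@H]1CN(c2ccc([C@@H:4](C)[OH:3])c(Br)c2)C(=O)O1.[Ir+:7]<-1<-2<-3<-45([N:2](S(=O)(=O)c6ccc(cc6)C)CC[NH:1]5)<-[cH]5[cH]1[cH]4[cH]2[cH-]53`

Start at the acetamide end of the ketone partner. A methylene leads to an oxazolidinone ring, whose ring nitrogen carries a benzene ring. That benzene ring bears a bromine and, next to it, the acetyl group, with C4 as its carbonyl carbon and O3 as its oxygen. Cross to the other partner and you reach Ir7, which holds H7 directly and is bonded to N2 and to N1, the nitrogen that bears H1. An arrow in the drawing marks a ligand atom that lends electrons to the metal, and neighbouring carbons with arrows are held side-on as one unit. The ligands of Ir7 at the start include cyclopentadienyl and a tosylated ethylenediamine. The charges drawn on the metal and on its ring cancel, and the complex is neutral. The step is a transfer of two hydrogens, one from iridium and one from nitrogen, to a carbonyl group. In the drawing C4-H7 and O3-H1 form while Ir7-H7 and N1-H1 break. The origin of both geometries and energies is a neural network potential, OrbMol v2. At the start and at the end the two drawn molecules form a single complex.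

The forecaster had the structures, the type of step, the method and a remark on the start, but no number. The forecaster took the hydride as soft and electron-rich, fed by the ring ligand and the amine, and counted on the sulfonyl-bearing N2 to support the electron-poor metal left afterwards. It reasoned that coordination made the proton on N1 acidic enough to hydrogen-bond to O3 in the first minimum, which kept any cost of bringing the partners together out of the barrier. It pictured one concerted but uneven motion, with H7 going to C4 first and H1 following as O3 gained charge. The bromine, it argued, twisted the acetyl group out of the plane of its ring, weakening conjugation and sharpening C4 as an electrophile, while the electron-poor ring added little donation; both pulled the barrier down, against a small cost for giving up a contact between the aromatic ring and the cyclopentadienyl ring. It placed the saddle fairly early to central, with H7 still near the metal. For the energy change it weighed the new carbon-hydrogen and oxygen-hydrogen bonds against the lost carbonyl pi bond, and credited the amido metal product with nitrogen donation and probably a hydrogen bond from the alcohol to N1, ending slightly uphill.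

Now the computed step. At the saddle point the hydride lies nearer to carbon than to the metal but still bridges both, and the proton is on the move. Before the step Ir7-H7 is 1.59 Å, at the saddle point 1.92 Å. On Ir7-H7 at the transition state the forecaster offered 1.73 Å, which is 0.19 Å too short. At the transition state C4-H7 is 1.23 Å, after the step 1.10 Å. For C4-H7 in the transition state the guess stood at 1.55 Å, 0.32 Å too long. Before the step N1-H1 is 1.02 Å, at the saddle point 1.19 Å. O3-H1 is 0.97 Å after the step. No length is given for O3-H1 at the transition state, where the method is less certain. O3-C4 stands at 1.32 Å in the transition state, against 1.21 Å before the step and 1.41 Å after the step. Ir7-N1 goes from 2.14 Å through 2.08 Å in the transition structure to 1.93 Å. At the transition state Ir7-N2 stands at 2.06 Å; it is 2.13 Å before the step and 2.01 Å after the step. The angle Ir7-H7-C4 is 149° at the transition state, and at the saddle point the angle N1-H1-O3 comes to 168°. In the arrangement computed, the aromatic ring on C4 points away from the ring ligand of Ir7.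

OrbMol v2 imitates ωB97M-V/def2-TZVPD, and a small network trained at that level on like steps corrected its electronic energies. Zero-point energy is not part of the electronic energies, while a hydrogen moves in this step. Gas-phase electronic energy is meant, counted from the first minimum. The path passes through a saddle point 24.2 kcal/mol above the start. The barrier starts from a single conformer and arrangement of the partners, and a lower one may exist. For the barrier the forecast was 10.0 kcal/mol, 14.2 kcal/mol too low. The second minimum sits 5.6 kcal/mol above the first. The profile then holds a return barrier of 18.6 kcal/mol. On end minus start the forecaster offered 2.0 kcal/mol, which is 3.6 kcal/mol too low.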